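Take the step in front of you: `[CoH:1]<-1(<-[C-]#[O+])(<-[C-]#[O+])(<-[P:3](c2ccccc2)(c2ccccc2)c2ccccc2)<-[CH2:5]=[CH:4]1C/N=C1\SC(=C)CN1>>[Co:1](<-[C-]#[O+])(<-[C-]#[O+])(<-[P:3](c1ccccc1)(c1ccccc1)c1ccccc1)[C@H:4](C/N=C1/NCC(S1)=C)[CH3:5]`. C5-H1 forms, and Co1-H1 and Co1-C5 pass into an agostic contact. In kind, the step is an insertion of an alkene into a cobalt-hydrogen bond that gives the branched alkyl. How do you read the drawing? An arrow shows a ligand atom that lends electrons to the metal, and neighbouring carbons with arrows are held side-on as one unit. Where do H1 and C5 finish? The drawing leaves it out, but at the end H1 and C5 are still held by Co1, an agostic contact. What sits on the metal? In the starting complex Co1 carries triphenylphosphine and two carbon monoxide ligands. Look also at the alkene C4-C5: at C4 it carries a side chain that ends in a five-membered ring of sulfur and nitrogen, and that ring bears a methylidene group. How does this alkene stand? At the start the alkene is already lined up with the bond from Co1 to H1. At the start P3 stands opposite H1 on Co1, and at the end it still stands opposite H1. The source of both energies and geometries is a neural network potential, OrbMol v2; OrbMol v2 aims to copy ωB97M-V/def2-TZVPD, and a small network trained at this level on like steps corrected energies and geometries alike. All three points were computed as singlets.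

The forecaster was given the drawing, the kind of step, the method and a note on the starting form, and no number. The forecaster read the metal as a saturated five-coordinate hydride and reasoned that little reorganisation was needed before H1 moved, its spherical orbital bonding in several directions at once. It therefore expected a tight, four-centred saddle point with strong agostic character and a small barrier. The forecaster judged that triphenylphosphine, a stronger donor than carbon monoxide, enriched the hydride and somewhat weakened its bond to the metal, while its bulk favoured the drop in coordination number. It reasoned that the two carbon monoxide ligands pulled back-donation from the metal and loosened the alkene, yet held it firmly enough that tilting it cost some energy. It expected the substituent on C4 to add a little crowding beside the phosphine, and the remote ring with its sulfur to matter little unless it offered weak stabilising contacts. The forecaster judged the product an unsaturated alkyl held mainly by an agostic contact, and it expected a step near thermoneutral or mildly uphill, with a fairly central to late saddle point.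

Now you can turn to the calculation. Barriers are counted from the starting minimum, in gas-phase electronic energy. This step has a 2.4 kcal/mol barrier. The barrier is that of a single starting conformer. The guess of 6.5 kcal/mol for the barrier proved 4.1 kcal/mol too high. How far does the step carry you overall? The end minus the start is -0.6 kcal/mol, too little to call one the lower. In one direction, forward or back, the barrier lies near the error of the method. Electronic energies contain no zero-point energy, while a hydrogen moves in this step.

What does the moving hydrogen do? At the top of the barrier C5-H1 is 1.66 Å, in the final form 1.26 Å. The guess of 1.68 Å for C5-H1 at the saddle lay 0.02 Å too long. Co1-H1 runs from 1.47 Å in the starting form to 1.48 Å at the top of the barrier and to 1.59 Å in the final form. On Co1-H1 at the saddle the forecaster named 1.52 Å, which is 0.04 Å too long. And the carbons on the metal? Co1-C5 is 2.19 Å in the starting form, 2.12 Å at the top of the barrier and 2.12 Å in the final form. Co1-C4 moves from 2.10 Å at the top of the barrier to 2.00 Å in the final form. C4-C5 passes from 1.36 Å through 1.40 Å at the top of the barrier to 1.45 Å. Co1-P3 comes to 2.17 Å at the top of the barrier, against 2.20 Å in the starting form and 2.14 Å in the final form. At the top of the barrier the angle Co1-H1-C5 comes to 85°.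

The earlier and later steps of the cycle were left out. Forms with the ligands rearranged were not computed. No other reactive group of the molecule was tried. Which carbon ends on cobalt was set by the drawing and not found by the calculation.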